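Notes to self on this rearrangement, starting from what the drawing shows. The reactant is `CCC(=O)/[CH:6]=[CH:4]/[CH2:8][CH2:2]/[CH:3]=[CH:5]/C`, an open chain with two double bonds separated by two methylene carbons, C8 and C2. C6 carries the propanoyl group, and its double-bond partner is C4. At the other end of the chain, C5 carries a methyl group and is double-bonded to C3. The product is `CCC(=O)[C@H:6]([C@H:5](C)[CH:3]=[CH2:2])[CH:4]=[CH2:8]`. Reading one drawing against the other: C5-C6 forms, C2-C8 breaks, C3-C2 rises to a double bond, C8-C4 rises to a double bond, C5-C3 drops to a single bond and C4-C6 drops to a single bond. In the product C6 and C5 are both saturated stereocentres, and C2 and C8 are terminal methylene ends of two vinyl groups. The reacting atoms form a ring of six atoms at the transition state, in the boat shape, with the ketone s-trans.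

What would one say from the structures alone? The forecaster reasoned that a ring of six reacting atoms like this should be passed in a single stage. The forecaster argued that a conjugating acyl group on C6 should stabilise a transition state in which the new bond is already developed, so that C5-C6 would change before C2-C8. It thought the methyl group on C5 would push slightly the same way. The forecaster judged the product to be less stable, since the conjugated enone and the internal alkenes would be given up for an isolated ketone and terminal vinyl groups. From that it concluded that the transition state should be late. For the height, the forecaster expected the boat shape and the unfavourable energy balance to add to the barrier, and it expected the acyl group to take some of that back.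

Conventions, so I do not mix things up later: energies are given in electronic energy at B3LYP-D3(BJ)/def2-SVP in the gas phase, unless something else is named, and a barrier is counted from the minimum at the reactant end of the path. Also, by bond order is meant the Wiberg bond order in the IAO basis, by charge the IAO charge.

Now along the path from the reactant end, watching the two sigma bonds. Near the start of the stretch the thing to check is the distance between the two termini and the state of the central bond: 4% into the stretch of the path in which the bonds change, the electronic energy at B3LYP-D3(BJ)/def2-SVP in the gas phase stands at 16.1 kcal/mol above the minimum at the reactant end of the path; C5-C6 is 2.73 Å long (bond order 0.03), C2-C8 is 1.74 Å long (0.88).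

Next stop is the top. The climb comes out as a barrier in electronic energy above the minimum at the reactant end of the path at B3LYP-D3(BJ)/def2-SVP in the gas phase that comes to 37.4 kcal/mol. A single point on the same geometry yields a barrier in electronic energy above the minimum at the reactant end of the path at ωB97M-V/def2-TZVP//B3LYP-D3(BJ)/def2-SVP in the gas phase that comes to 45.9 kcal/mol. On the height, the blind forecast of 37.0 kcal/mol for the barrier in electronic energy above the minimum at the reactant end of the path at B3LYP-D3(BJ)/def2-SVP in the gas phase was 0.4 kcal/mol too low, which counts as a hit.

Where does the top sit among the bond changes? The transition state lies at 52% of the stretch of the path in which the bonds change. The blind forecast that the transition state would be late does not hold: judged by how far the bond changes have come, the transition state is central.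

Which of the two sigma bonds is further along there? At the transition state, C2-C8 is further along than C5-C6. The midpoints of the two changes: C2-C8 is half changed at 35% of the stretch of the path in which the bonds change, and C5-C6 is half changed at 63% of that stretch. As to the sequence, the blind forecast that C5-C6 would change before C2-C8 along the path does not hold: along the path C5-C6 lags behind C2-C8.

Then the number of stages. The forecast that the path would run in one stage holds: along the path the bonds change in one stage.

Finally the product end, where the same two distances are worth writing down again for comparison with the entry above: 99% into the stretch of the path in which the bonds change, the electronic energy at B3LYP-D3(BJ)/def2-SVP in the gas phase stands at 22.2 kcal/mol above the minimum at the reactant end of the path; C5-C6 is 1.71 Å long (bond order 0.85), C2-C8 is 2.87 Å long (0.02).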